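How high is the barrier when this sultine gives up sulfur dioxide, and what should I allow for on the next one like it?

Good question. Begin with the groups on the reacting atoms, which you can read from the reaction as drawn: `O=[S@:7]1[CH2:6][C:1](c2cccc(C(F)(F)F)c2)=[CH:4][CH2:2][O:3]1>>O=[S:7]=[O:3].FC(F)(F)c1cccc([C:1](=[CH2:6])[CH:4]=[CH2:2])c1`. The step drawn here, read from left to right, is a retro-hetero-Diels-Alder loss of sulfur dioxide from a sultine to a diene.

The reactant is a six-membered ring of four carbons, one oxygen and one sulfur. Going round it, the ring runs S7, C6, C1, C4, C2, O3 and back to S7. S7 carries an oxo oxygen outside the ring and is drawn with a defined configuration. Its two ring neighbours are the methylene carbon C6 and the ring oxygen O3. C1 is the one ring carbon with a substituent: it bears an aryl ring, and that aryl ring has a trifluoromethyl group meta to C1. C1 is joined by the ring's one carbon-carbon double bond to C4, which bears a single hydrogen. C2 is the second methylene carbon, lying between C4 and O3.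

Now for the bonds that change. Two bonds break, C6-S7 and C2-O3, and no atom gains a neighbour it lacked in the sultine. O3-S7 rises to a double bond, and S7, now bearing two doubly bonded oxygens, leaves as sulfur dioxide. On the carbon side, C1-C4 drops to a single bond, while C6-C1 and C4-C2 each rise to a double bond. C6 and C2 are now the two methylene ends of an open-chain diene, with the aryl ring still on C1.

Barriers from the reactant at its lowest located minimum, in electronic energy, in the gas phase, on geometries optimised at B3LYP-D3(BJ)/def2-SVP. +4.3 kcal/mol: by so much this step's barrier moves from B3LYP-D3(BJ)/def2-SVP, 18.9 kcal/mol, to ωB97M-V/def2-TZVP, 23.2 kcal/mol. Its class, 78 steps computed alike, has a median of +5.6 kcal/mol for that change, with eight of ten from +3.5 kcal/mol to +8.1 kcal/mol: this step lies inside that span. What to allow for on a next step of this class computed alike: 2.5 kcal/mol around the barrier at B3LYP-D3(BJ)/def2-SVP with the class's median added, as in eight of ten or more of these steps. Held against this step: the sum, 24.5 kcal/mol, lies 1.3 kcal/mol from the barrier at ωB97M-V/def2-TZVP, 23.2 kcal/mol: inside the allowance.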